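In the reaction `CO[c:5]1o[cH:7][cH:9][cH:8]1.c1coc([CH:4]=[O:6])n1>>CO[C@@:5]12O[C@@H:7]([CH:9]=[CH:8]1)[C@@H:4](c1ncco1)[O:6]2`, a methoxy group sits on C5 of the furan ring, the ring oxygen joins C5 to C7, and C7 bears a hydrogen. On the other partner, the aldehyde carbon C4 carries a hydrogen, is double-bonded to O6 and sits on the oxazole ring, at the carbon between that ring's oxygen and nitrogen. As drawn, from left to right, this step is a hetero-Diels-Alder reaction of a diene with a heterodienophile. Two bonds form, C7-C4 and C5-O6, and a ring closes through them. C9-C8 gains double-bond character, while C7-C9, C8-C5 and C4-O6 each drop to a single bond. The furan oxygen stays bonded to C5 and C7, so it becomes a bridge, and C5 ends up with three oxygens around it.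

The forecaster reasoned that the methoxy group would make the furan electron-rich and would polarize it toward a match of C7 with the electrophilic carbon C4. It argued that the oxazole ring should enhance the electrophilicity of the aldehyde, which should lower the barrier against an unactivated pairing. The forecaster thought that the furan would have to give up its ring stabilization and that the strong carbonyl pi bond would cost energy as well. On the reaction energy the forecaster reasoned that an addition onto a carbonyl would release less than an all-carbon counterpart. It thought that the loss of furan stabilization would push the balance toward thermoneutral. It judged that the orthoester centre at C5 would counter this, and it expected a comparison of electronic energies to favour the adduct. The forecaster concluded that the step should run downhill in electronic energy.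

This one saddle point can be quoted as several barriers, each correct for its own kind of energy and zero. Here the level is ωB97M-V/def2-TZVP//B3LYP-D3(BJ)/def2-SVP in the gas phase, energies are told in electronic energy and a barrier is measured from the separated molecules, save where something else is named. The calculation finds a barrier that comes to 11.6 kcal/mol above the separated molecules, in electronic energy at ωB97M-V/def2-TZVP//B3LYP-D3(BJ)/def2-SVP in the gas phase. The blind forecast of 24.0 kcal/mol for the barrier in electronic energy above the separated molecules at ωB97M-V/def2-TZVP//B3LYP-D3(BJ)/def2-SVP in the gas phase turned out 12.4 kcal/mol too high.

Zero-point energy is the first correction, and with it the saddle point stands at a barrier that comes to 12.9 kcal/mol above the separated molecules, in electronic energy with zero-point energy at ωB97M-V/def2-TZVP//B3LYP-D3(BJ)/def2-SVP in the gas phase. The enthalpy of activation is the heat content of the saddle point minus that of the starting molecules, with zero-point and thermal energy of motion included. For that quantity the step shows a barrier that comes to 12.2 kcal/mol above the separated molecules, in enthalpy at ωB97M-V/def2-TZVP//B3LYP-D3(BJ)/def2-SVP in the gas phase. Free energy comes next, with a barrier that comes to 26.1 kcal/mol above the separated molecules, in free energy (harmonic, 1 atm) at ωB97M-V/def2-TZVP//B3LYP-D3(BJ)/def2-SVP in the gas phase. Treating the low modes after Grimme brings a barrier that comes to 26.9 kcal/mol above the separated molecules, in free energy (low modes after Grimme, 1 atm) at ωB97M-V/def2-TZVP//B3LYP-D3(BJ)/def2-SVP in the gas phase. The standard state is the final setting to change, and it yields a barrier that comes to 24.2 kcal/mol above the separated molecules, in free energy (harmonic, 1 M) at ωB97M-V/def2-TZVP//B3LYP-D3(BJ)/def2-SVP in the gas phase and, with the Grimme treatment, a barrier that comes to 25.0 kcal/mol above the separated molecules, in free energy (low modes after Grimme, 1 M) at ωB97M-V/def2-TZVP//B3LYP-D3(BJ)/def2-SVP in the gas phase.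

So far every count began at the separated molecules. The two partners also form a complex, the minimum at the reactant end of the path, and from there the step has a barrier that comes to 16.3 kcal/mol above the complex of the two partners, in electronic energy at ωB97M-V/def2-TZVP//B3LYP-D3(BJ)/def2-SVP in the gas phase. Free energy from the same zero shows a barrier that comes to 19.6 kcal/mol above the complex of the two partners, in free energy (harmonic, 1 M) at ωB97M-V/def2-TZVP//B3LYP-D3(BJ)/def2-SVP in the gas phase. Counted from the complex of the two partners the barrier in electronic energy at B3LYP-D3(BJ)/def2-SVP in the gas phase is 7.7 kcal/mol higher than counted from the separated molecules. Keep basis-set superposition in mind: with a double-zeta basis, partners that sit close use each other's basis functions, so the complex and the saddle point both come out a few kcal/mol too low relative to the separated molecules.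

The step ends with a -6.6 kcal/mol reaction energy between the separate, relaxed molecules of the two sides, in electronic energy at ωB97M-V/def2-TZVP//B3LYP-D3(BJ)/def2-SVP in the gas phase. The path shows a -1.6 kcal/mol reaction energy between the minima at the two ends of the path, in electronic energy at ωB97M-V/def2-TZVP//B3LYP-D3(BJ)/def2-SVP in the gas phase. The path also carries a 7.2 kcal/mol reaction energy between the minima at the two ends of the path, in electronic energy at B3LYP-D3(BJ)/def2-SVP in the gas phase. The blind forecast of -6.0 kcal/mol for the reaction energy in electronic energy between the separate, relaxed molecules of the two sides at ωB97M-V/def2-TZVP//B3LYP-D3(BJ)/def2-SVP in the gas phase turned out 0.6 kcal/mol too high, which counts as a hit.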